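`CC(C)O[C:2](=[O:9])[CH:6]=[C:4]=[O:8].CC(C)[CH:5]=[O:10]>>CC(C)O[C:2]1=[CH:6][C:4](=[O:8])[O:10][C@H:5](C(C)C)[O:9]1`

`c1ccc([C:2]([CH:6]=[C:4]=[O:8])=[O:9])cc1.CC(C)[CH:5]=[O:10]>>CC(C)[C@@H:5]1[O:9][C:2](c2ccccc2)=[CH:6][C:4](=[O:8])[O:10]1`

Taken from left to right as drawn, the one reaction is a [4+2] cycloaddition of an alpha-oxoketene with a carbonyl compound to a 1,3-dioxin-4-one and so is the other.

Both reactions use the same aldehyde, `CC(C)[CH:5]=[O:10]`, whose carbon C5 carries an isopropyl group, a hydrogen and a double bond to O10. Its partner on the left-hand side is a ketene: `CC(C)O[C:2](=[O:9])[CH:6]=[C:4]=[O:8]` in the isopropoxy member and `[O:8]=[C:4]=[CH:6][C:2](=[O:9])c1ccccc1` in the phenyl member. In each ketene, C4 bears O8 and is double-bonded to C6, and C6 is joined to the carbonyl carbon C2, which holds O9.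

The right-hand side of each reaction is one molecule: `CC(C)O[C:2]1=[CH:6][C:4](=[O:8])[O:10][C@H:5](C(C)C)[O:9]1` in the isopropoxy member and `CC(C)[C@H:5]1[O:10][C:4](=[O:8])[CH:6]=[C:2](c2ccccc2)[O:9]1` in the phenyl member. This molecule contains a six-membered ring. Its atoms run C2, C6, C4, O10, C5, O9 and back to C2.

Two bonds are new on the right-hand side of both reactions: O9-C5 and C4-O10. O9-C2, C6-C4 and C5-O10 each drop to a single bond, and C2-C6 rises to a double bond.

The one group that is changed is the one on C2: an isopropoxy group, bonded through its oxygen, in the isopropoxy member, and a phenyl group, bonded through a ring carbon, in the phenyl member. On both sides of each reaction it sits directly on C2, an atom whose bonds change. That places it next to O9 and C6. The new bond O9-C5 lies one atom away from C2, and C4-O10 lies further off, beyond C6.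

Lower means more negative or less positive, and a lower member is named only where the two differ by more than 1.0 kcal/mol; right-hand side less left-hand side, taken between the separate, relaxed molecules of the two sides: that is either member's reaction energy; neither the kind of energy nor the medium changes: each number is an electronic reaction energy in the gas phase; the four numbers rest on the structures optimised at B3LYP-D3(BJ)/def2-SVP.

For the reaction energy at M06-2X/def2-TZVP the calculation returns -22.6 kcal/mol for the isopropoxy member and -35.3 kcal/mol for the phenyl member; the two differ by 12.7 kcal/mol, with the phenyl member the lower.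

The isopropoxy member has a reaction energy of -21.0 kcal/mol at ωB97M-V/def2-TZVP, the phenyl member one of -33.4 kcal/mol: a difference of 12.4 kcal/mol, and the phenyl member lies lower.

Subtracting the isopropoxy member's reaction energy from the phenyl member's gives the energy of a formal exchange: the phenyl member's reaction forwards, the isopropoxy member's backwards.

The step from M06-2X/def2-TZVP to ωB97M-V/def2-TZVP changes the reaction energy of the isopropoxy member by +1.6 kcal/mol and that of the phenyl member by +1.9 kcal/mol; the difference was -12.7 kcal/mol and becomes -12.4 kcal/mol: a change of 0.3 kcal/mol.

The count for this class covers 824 pairs built from 468 reactions: one reaction energy shifts by 1.9 kcal/mol and a pair's difference by 0.3 kcal/mol (median sizes); in eight pairs out of ten the difference changes by 0.5 kcal/mol at most; of 567 pairs with a lower member at M06-2X/def2-TZVP, that member is still the lower at ωB97M-V/def2-TZVP in 527, the other one in none, and the call is too close in 40; this pair was itself counted.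

Given a further pair from this class, no correction is applied: the difference at M06-2X/def2-TZVP is taken over at ωB97M-V/def2-TZVP, and eight times out of ten that misses by 0.5 kcal/mol or less; in 527 of the 567 ranked pairs the lower member stays the same; the 0.3 kcal/mol of a difference compares with 1.9 kcal/mol for a reaction energy on its own: at least double; agreement between the two settings is counted; the accuracy of either level is a separate matter.

This pair's own difference changes by 0.3 kcal/mol between the two settings, within the rule's 0.5 kcal/mol; the phenyl member stays the lower member, at M06-2X/def2-TZVP and at ωB97M-V/def2-TZVP.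

How often such an estimate holds was counted on some computed cases of the class; for further cases it may hold less often.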